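`C=[C:4]([C:6](=O)O)/[CH:7]=[N:9]/O`

The alkene carbon C4 carries a terminal methylene group and the carboxyl carbon C6. Next to it stands C7, a carbon doubly bonded to the nitrogen N9, and N9 bears a hydroxyl group. The step as drawn is `C=[C:4]([C:6](=O)O)/[CH:7]=[N:9]/O>>C=[C:4]=[CH:7][N:9](O)[C:6](=O)O`.

The carboxyl group moves from C4 to N9. C6-N9 forms and C6-C4 breaks in the same step, C4-C7 rises to a double bond and C7-N9 drops to a single bond. At the transition state the reacting atoms C6, C4, C7 and N9 form a ring of four atoms.

What should such a shift look like from the structures alone? The forecaster reasoned that the nitrogen lone pair would reach readily for the carbonyl carbon C6, so C6-N9 should change before C6-C4. It reasoned that C6-C4 would let go only once the growing C6-N9 contact and the incipient allene were well along. The forecaster pictured one stage with no intermediate, since a ring of four atoms would offer no place to pause. The forecaster reasoned that the barrier would have to pay for a broken carbon-carbon bond and for that ring. The forecaster judged the cumulated double bonds to be less stable than the conjugated reactant, so the transition state should resemble the product and come late.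

The path comes next, read from the reactant end onward. Two conventions apply to it. Unless something else is named, an energy here is an electronic energy at B3LYP-D3(BJ)/def2-SVP in the gas phase, and a barrier is counted from the minimum at the reactant end of the path. By bond order is meant the Wiberg bond order in the IAO basis, by charge the IAO charge.

Where do C6-N9 and C6-C4 stand on the climb? 25% into the stretch of the path in which the bonds change, the electronic energy at B3LYP-D3(BJ)/def2-SVP in the gas phase stands at 48.4 kcal/mol above the minimum at the reactant end of the path; C6-N9 is 1.85 Å long (bond order 0.32), C6-C4 is 1.64 Å long (0.84).

Now each bond at C6 on its own. C6-N9 reaches half of its change at 36% of the stretch of the path in which the bonds change. C6-C4 reaches half of its change at 40% of that stretch. The sequence: the blind forecast that C6-N9 would change before C6-C4 along the path stays open: the calculation does not settle it.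

Where does the transition state lie? The transition state comes at 42% of the stretch of the path in which the bonds change. The blind forecast that the transition state would be late holds: judged by how far the bond changes have come, the transition state is late.

How high is that saddle point? The saddle point carries a barrier of 69.9 kcal/mol in electronic energy above the minimum at the reactant end of the path at B3LYP-D3(BJ)/def2-SVP in the gas phase. Beside it stands a barrier of 72.2 kcal/mol in electronic energy above the minimum at the reactant end of the path at ωB97M-V/def2-TZVP//B3LYP-D3(BJ)/def2-SVP in the gas phase. On the height of the climb, the blind forecast of 40.0 kcal/mol for the barrier in electronic energy above the minimum at the reactant end of the path at B3LYP-D3(BJ)/def2-SVP in the gas phase was 29.9 kcal/mol too low.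

Does the path pass through one stage or several? The blind forecast that the path would run in one stage holds: along the path the bonds change in one stage.

C6-N9 and C6-C4 are worth one more look: 100% into the stretch of the path in which the bonds change, the electronic energy at B3LYP-D3(BJ)/def2-SVP in the gas phase stands at 28.9 kcal/mol above the minimum at the reactant end of the path; C6-N9 is 1.41 Å long (bond order 1.02), C6-C4 is 2.81 Å long (0.01). At 100% of that stretch the path is not yet at its end: the energy there lies 7.6 kcal/mol above the minimum at the product end of the path. The calculation gives a reaction energy in electronic energy between the minima at the two ends of the path at B3LYP-D3(BJ)/def2-SVP in the gas phase that comes to 21.3 kcal/mol.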